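Study notes on one step, labels kept in view: `C[C@H:4]1[CH:2]=[C:8](Oc2ccccc2)[O:6]1>>C/[CH:4]=[CH:2]/[C:8](Oc1ccccc1)=[O:6]`.

Bonds to sort out. O6-C4 breaks, and this is the one bond lost outright. Nothing on the right is a link between atoms that were apart on the left, and the other three changes are changes of order. O6-C8 rises to a double bond. C2-C4 rises to a double bond. C8-C2 drops to a single bond. The reactant has a four-membered ring with one oxygen in it. The methyl group stands on C4 and the phenoxy group on C8. On the right the ring is gone, C8 carries both the phenoxy group and O6 as a carbonyl oxygen, and the methyl group stays on C4, now one end of the C2-C4 double bond.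

As drawn, from left to right, this step is a four-electron ring opening of a 2H-oxete.

For later: the saddle point and the minima on both sides were optimised at B3LYP-D3(BJ)/def2-SVP, and every other level here is a single point on those geometries. So what do I want from these notes? How high is the barrier at each level, what is the reaction energy at each level, and how far does each barrier lie from the number at the geometry's own level?

The level is B3LYP-D3(BJ)/def2-SVP in the gas phase and the energies are given in electronic energy, unless something else is named; a barrier is counted from the reactant at its lowest located minimum. Start with the geometry's own level. The step faces a 17.5 kcal/mol barrier in electronic energy above the reactant at its lowest located minimum at B3LYP-D3(BJ)/def2-SVP in the gas phase. Alongside it stands a reaction energy in electronic energy between the separate, relaxed molecules of the two sides at B3LYP-D3(BJ)/def2-SVP in the gas phase that comes to -41.9 kcal/mol.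

Now the single points, one functional name at a time, beginning with the name already met, on a different basis set. Here the step faces a 17.1 kcal/mol barrier in electronic energy above the reactant at its lowest located minimum at B3LYP/6-31G(d)//B3LYP-D3(BJ)/def2-SVP in the gas phase. Beside that barrier comes a reaction energy in electronic energy between the separate, relaxed molecules of the two sides at B3LYP/6-31G(d)//B3LYP-D3(BJ)/def2-SVP in the gas phase that comes to -41.8 kcal/mol. What is the shift? Going from B3LYP-D3(BJ)/def2-SVP to B3LYP/6-31G(d)//B3LYP-D3(BJ)/def2-SVP, in electronic energy in the gas phase, moves the barrier, counted from the reactant at its lowest located minimum, by 0.4 kcal/mol, which counts as about the same.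

Next, the second functional name, taken through three basis sets, starting with the basis set just used. The calculation has a 23.9 kcal/mol barrier in electronic energy above the reactant at its lowest located minimum at M06-2X/6-31G(d)//B3LYP-D3(BJ)/def2-SVP in the gas phase. For the two sides there is a reaction energy in electronic energy between the separate, relaxed molecules of the two sides at M06-2X/6-31G(d)//B3LYP-D3(BJ)/def2-SVP in the gas phase that comes to -37.4 kcal/mol. And the shift here? Going from B3LYP-D3(BJ)/def2-SVP to M06-2X/6-31G(d)//B3LYP-D3(BJ)/def2-SVP, in electronic energy in the gas phase, raises the barrier, counted from the reactant at its lowest located minimum, by 6.4 kcal/mol.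

Same name, second basis set, same geometries. This gives a 22.6 kcal/mol barrier in electronic energy above the reactant at its lowest located minimum at M06-2X/6-311+G(d,p)//B3LYP-D3(BJ)/def2-SVP in the gas phase. The two sides come with a reaction energy in electronic energy between the separate, relaxed molecules of the two sides at M06-2X/6-311+G(d,p)//B3LYP-D3(BJ)/def2-SVP in the gas phase that comes to -38.3 kcal/mol. Against the geometry's own level? Going from B3LYP-D3(BJ)/def2-SVP to M06-2X/6-311+G(d,p)//B3LYP-D3(BJ)/def2-SVP, in electronic energy in the gas phase, raises the barrier, counted from the reactant at its lowest located minimum, by 5.2 kcal/mol.

Last basis set of the three. The step now shows a 22.9 kcal/mol barrier in electronic energy above the reactant at its lowest located minimum at M06-2X/def2-TZVP//B3LYP-D3(BJ)/def2-SVP in the gas phase. Beside it I note a reaction energy in electronic energy between the separate, relaxed molecules of the two sides at M06-2X/def2-TZVP//B3LYP-D3(BJ)/def2-SVP in the gas phase that comes to -37.3 kcal/mol. One shift remains to write down. Going from B3LYP-D3(BJ)/def2-SVP to M06-2X/def2-TZVP//B3LYP-D3(BJ)/def2-SVP, in electronic energy in the gas phase, raises the barrier, counted from the reactant at its lowest located minimum, by 5.4 kcal/mol.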